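Student: What changes between the two sides of this step, and how is its reaction energy to be read?

Tutor: Look at the groups on the reacting atoms in the drawing: `COC[N+:9](=[CH2:3])[C-:5](C(C)=O)[C:6](C)=[O:8]>>COC[N:9]1[CH2:3][O:8][C:6](C)=[C:5]1C(C)=O`. The step drawn here, read from left to right, is a ring closure of an acyl azomethine ylide to a 4-oxazoline. On the left, C5 bears the formal negative charge and two acetyl groups, and C6 and O8 are the carbonyl carbon and the carbonyl oxygen of one of these. N9 bears the formal positive charge and a methoxymethyl group, and a double bond joins it to C3, a methylene carbon. This left side is a single open-chain molecule, neutral overall. The right side is also a single neutral molecule, and its drawing has a five-membered ring that runs N9, C3, O8, C6, C5 and back to N9. The formal charges on N9 and C5 are gone from the drawing. One new bond appears, C3-O8, which joins the methylene carbon to the carbonyl oxygen. No atom leaves the molecule, and no bond is lost outright. Three drawn bonds change their order instead. N9-C3 drops to a single bond. C6-O8 drops to a single bond. C5-C6 rises to a double bond.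

Throughout this class one molecule becomes another; the geometries, the harmonic frequencies and the energies all come from one level, B3LYP-D3(BJ)/def2-SVP in the gas phase; each reaction energy is the difference between the reactant and the product, each at its lowest located minimum: what the product side has, less what the reactant side has; 298.15 K, every species an ideal gas at 1 atm; the entropy term means minus the temperature times the entropy of the product side less that of the reactant side, so lost entropy shows as a plus. A correction of +1.1 kcal/mol leads from this step's reaction energy of -13.8 kcal/mol in electronic energy to -12.7 kcal/mol in free energy. By itself the entropy term is +0.2 kcal/mol: no molecule is gained or lost, so almost none of the free motion becomes vibration, or vibration free motion; zero-point energy and thermal enthalpy make up the other +0.9 kcal/mol of the correction. Across all classes, over 17,607 computed steps in which one molecule becomes another (none larger than 26 non-hydrogen atoms), +0.1 kcal/mol is the median correction, and from -1.6 kcal/mol to +3.1 kcal/mol lie four in five; for any such step of a class not counted here the rule by the count of molecules lets the electronic reaction energy stand as the estimate; margin 3.0 kcal/mol. For the 55 steps counted in this class alone the correction has a median of +1.3 kcal/mol and spans +0.8 kcal/mol to +1.8 kcal/mol in four cases of five; the step told here stands inside that range. The class's rule gives a further step's reaction energy in free energy as its electronic reaction energy plus 1.3 kcal/mol, and its margin is 0.5 kcal/mol (how far that range reaches from its median: at least four in five of the counted steps stay within that margin); both margins are on the correction between the two kinds of energy, neither on the level's own error. Here the rule by the count of molecules leaves -13.8 kcal/mol as it stands, and the calculation gives -12.7 kcal/mol: a gap of 1.1 kcal/mol, inside that rule's margin of 3.0 kcal/mol. The class's rule on this step: -13.8 kcal/mol plus 1.3 kcal/mol gives -12.5 kcal/mol, which lies 0.2 kcal/mol from the computed -12.7 kcal/mol, inside the class's margin of 0.5 kcal/mol; on this step the class's rule is the closer of the two.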